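Student: How high is the barrier when `CN1CN1` adds to `C=CC` to give `C=NNCC(C)C`, and what does the saddle point look like?

Tutor: Let us begin with somebody who saw only the drawings. The forecaster pictured a group transfer in a single event through a ring of six reacting atoms. The forecaster reasoned that opening the three-membered ring and gaining a carbon-nitrogen double bond should release energy. It reasoned that a methyl hydrogen handed over to carbon should nevertheless cost a good deal, mistaking that hydrogen for an unactivated one when it is in fact α to nitrogen. The forecaster thought that propene would bring no help of its own, and it thought that the opening of the small ring should take something off the price. On the geometry, the forecaster argued that an energy-releasing step should not have a late transition state, and it argued that the hydrogen transfer would demand real progress. It therefore expected a central transition state, with the new carbon-carbon contact still long and the hydrogen roughly between its two carbons.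

Now the structures themselves. The labelled reaction is `C[CH:6]=[CH2:9].N1[N:5]([CH3:3])[CH2:2]1>>C[CH:6]([CH3:9])[CH2:2]N[N:5]=[CH2:3]`. Four bonds change as drawn. C9-H3 forms and C6-C2 forms. C3-H3 breaks and C2-N5 breaks. In the drawings C3-N5 rises to a double bond, and C6-C9 drops to a single bond. The atoms H3, C3, N5, C2, C6 and C9 make up the ring of six at the saddle point, and the product side is one molecule.

What does that ring look like? For the four distances the calculation gives 1.35 Å for C9-H3 and 2.33 Å for C6-C2 and 1.38 Å for C3-H3 and 1.87 Å for C2-N5 at the transition state. To say how much each bond has changed we need a yardstick: by bond order is meant the Wiberg bond order in the IAO basis, by charge the IAO charge, at B3LYP-D3(BJ)/def2-SVP on the data set's geometries. On the two forming bonds: C9-H3 stands at 50% of its change in bond order at the transition state, and C6-C2 stands at 40% of its change in bond order. On the two breaking bonds: C3-H3 stands at 53% of its change in bond order, and C2-N5 stands at 49% of its change in bond order. For the hydrogen and its two carbons, at the transition state, C3-H3 and C9-H3 are about equally far along. Across the set, the four forming and breaking bonds have made 48% of their change in bond order on average at the transition state. The calculation also gives a synchronicity of 0.95 at the transition state. The two bonds that only change order appear as C3-N5 with a bond order of 1.37 at the transition state and C6-C9 with a bond order of 1.38.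

Now we can ask about energy, and a convention comes with it: energies are given in electronic energy at B3LYP-D3/TZVP in the gas phase, unless something else is named, and a barrier is counted from the separate reactants, each as the data set optimised it on its own. The saddle point and the energies, at B3LYP-D3/TZVP, come from the RGD1 data set, which assigned the saddle point to this reaction with a trained classifier and reports no path followed from it at a DFT level; ours, on the data set's geometries, are the bond orders and charges, at B3LYP-D3(BJ)/def2-SVP. For the forward direction the calculation gives a 61.4 kcal/mol barrier in electronic energy at B3LYP-D3/TZVP in the gas phase (above the separate reactants, each as the data set optimised it on its own). Between the two sides it gives a -46.9 kcal/mol reaction energy in electronic energy at B3LYP-D3/TZVP in the gas phase (between the molecules of the two sides, each as the data set optimised it on its own). For the way back it gives a reverse barrier of 108.3 kcal/mol in electronic energy at B3LYP-D3/TZVP in the gas phase (above the product as the data set optimised it on its own).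

That leaves the comparison, item by item. On the character of the saddle point: the blind forecast that the transition state would be central holds: this is a central transition state. On the bond to hydrogen: the blind forecast of 1.50 Å for C9-H3 at the transition state was 0.15 Å too long, which counts as a hit. On the carbon-carbon bond: the forecast of 2.25 Å for C6-C2 was 0.08 Å too short, which counts as a hit. On the barrier: the blind forecast of 40.0 kcal/mol for the barrier in electronic energy at B3LYP-D3/TZVP in the gas phase (above the separate reactants, each as the data set optimised it on its own) was 21.4 kcal/mol too low.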